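What has to be known before anything else is what the drawing shows: `Fc1c(F)c(F)c(/[CH:8]=[CH:6]/[O:1][CH2:9][CH:2]=[CH2:4])c(F)c1F>>Fc1c(F)c(F)c([C@H:8]([CH2:4][CH:2]=[CH2:9])[CH:6]=[O:1])c(F)c1F`. On seeing these structures the forecaster thought of an allyl fragment that would move from oxygen to carbon. As drawn, from left to right, this step is a Claisen-type [3,3]-sigmatropic rearrangement of an allyl vinyl or allyl aryl ether, sulfide or amine.

What does the drawing itself settle? O1-C9 breaks and C8-C4 forms. C6-O1 rises to a double bond, and so does C9-C2, while C8-C6 and C2-C4 each drop to a single bond. C8 carries the pentafluorophenyl ring, and it is also the carbon that gains the new bond.

What the drawing leaves open is how hard all this is. It reasoned that the conjugation of the ring with the C8-C6 double bond would be lost, and that this alone should raise the barrier. The forecaster pictured partial negative character gathering on C8 at the transition state. It expected the electron-poor ring to stabilize that charge and to more than offset the lost conjugation. The forecaster concluded that the barrier should lie below that of the unsubstituted ether.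

What about the two bonds at the saddle point? The forecaster expected O1-C9 to be stretched there. It reasoned that C8 could take up negative character before bonding to C4, so the forming bond should remain long. Both distances were expected to lie between the reactant and product values, and the forecaster concluded that the transition state would be central.

Each of these claims needs a number, and each number needs a convention. For the energies, unless the sentence names something else, read every energy as electronic energy at ωB97M-V/def2-TZVP on geometries from B3LYP-D3(BJ)/def2-SVP in the gas phase and every barrier as measured from the reactant at its lowest located minimum. What separates the two ends of the step? The calculation places a reaction energy of -15.1 kcal/mol at ωB97M-V/def2-TZVP//B3LYP-D3(BJ)/def2-SVP in the gas phase, in electronic energy, between the reactant and the product, each at its lowest located minimum.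

And how high is the pass between those ends? One set of structures, the saddle point and the minima on both sides as optimised at B3LYP-D3(BJ)/def2-SVP, gives a barrier in electronic energy above the reactant at its lowest located minimum in the gas phase of 27.6 kcal/mol at B3LYP-D3(BJ)/def2-SVP, 29.2 kcal/mol at PBE0-D3(BJ)/def2-TZVP, 31.6 kcal/mol at ωB97X-D/6-311+G(d,p), 32.8 kcal/mol at ωB97X-D/def2-TZVP and 32.4 kcal/mol at ωB97M-V/def2-TZVP. The blind forecast of 27.0 kcal/mol for the barrier in electronic energy above the reactant at its lowest located minimum at ωB97M-V/def2-TZVP//B3LYP-D3(BJ)/def2-SVP in the gas phase was 5.4 kcal/mol too low.

Does that height depend on the gas phase as the setting? Two continuum media answer the question. The barrier, counted from the reactant at its lowest located minimum, falls by 1.2 kcal/mol on the way from the gas phase into the SMD (solvation model based on density) continuum model of acetonitrile, at B3LYP-D3(BJ)/def2-SVP, in electronic energy. The barrier, counted from the reactant at its lowest located minimum, moves by 0.7 kcal/mol on the way from the gas phase into the SMD (solvation model based on density) continuum model of toluene, at B3LYP-D3(BJ)/def2-SVP, in electronic energy: the two values count as about the same.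

Now the geometry. What shape does the ring of six reacting atoms take at the saddle point? The calculation finds a chair.

How far has the breaking bond stretched? The path starts from an O1-C9 distance of 1.43 Å at the reactant end of the path and arrives at an O1-C9 distance of 1.97 Å at the transition state. The forecast of 1.95 Å for O1-C9 was 0.02 Å too short, which counts as a hit.

The forming bond needs the same check, this time counted from its final value. The path ends at a C8-C4 distance of 1.55 Å at the product end of the path, and the optimised saddle point has a C8-C4 distance of 2.38 Å at the transition state. The forecast of 2.35 Å for C8-C4 was 0.03 Å too short, which counts as a hit.

Distances alone do not say how much bonding remains, and for that a further measure is needed. Here charges are IAO charges and bond orders are Wiberg bond orders in the IAO basis, at B3LYP-D3(BJ)/def2-SVP. The two bonds that form and break stand as C8-C4 with a bond order of 0.28 at the transition state and O1-C9 with a bond order of 0.39. The oxygen side of the ring has C6-O1 with a bond order of 1.44 and C8-C6 with a bond order of 1.42. The allyl side has C9-C2 with a bond order of 1.40 and C2-C4 with a bond order of 1.55.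

How far along the way from one end to the other do these values lie? C8-C4 stands at 29% of its change in bond order, and O1-C9 stands at 58% of its change in bond order. The two forming and breaking bonds have made 43% of their change in bond order on average. The blind forecast that the transition state would be central holds: the transition state is central.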